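This case begins from a limited view. The forecaster could see the drawn structures, the bonds that change, the level and the medium, and it could see no number of the calculation. Every energy, length and bond order of the path stayed out of its sight. The reaction as drawn is `COC(=O)[N-:5]/[N+:1](C)=[N:4]/C.CC[C:6]#[CH:8]>>CC[C:6]1=[CH:8][N:4](C)[N:1](C)[N:5]1C(=O)OC`.

The step drawn here, read from left to right, is a 1,3-dipolar cycloaddition of an azimine to an alkyne.

Partner A is `C/[N:4]=[N+:1](\C)[N-:5]C(=O)OC`, which bears N1, N4 and N5, and partner B is `[CH:8]#[C:6]CC`, which bears C6 and C8.

The drawing settles the connectivity. In partner A, N5 carries the formal negative charge and the methoxycarbonyl group, N1 in the centre carries the formal positive charge and a methyl group, and N4 carries a methyl group. In partner B, C6 carries the ethyl group and C8 a hydrogen. Two bonds form, N4-C8 and N5-C6, and a five-membered ring closes. N4-N1 drops to a single bond, and C8-C6, a triple bond in partner B, is drawn as a double bond in the product.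

Seeing only this, the forecaster reasoned that a dipole built entirely of nitrogen should be reactive and should lose little delocalization energy on bending. It reasoned that the barrier should lie below that of a stabilized dipole. The methoxycarbonyl group on N5 was thought to temper the nucleophilic end and to raise the barrier a little. The ethyl group on C6 should raise it a little as well, at the more substituted new bond.

The two new bonds were expected to differ in length at the transition state. N4-C8 should be the shorter of the two, because an open terminal carbon should be reached by the less perturbed end of the dipole. N5-C6 should be the longer, because reduced nucleophilicity at N5 and the ethyl group on C6 should hold it back. The forecaster reasoned that two new sigma bonds at the cost of two pi bonds should make the step strongly exothermic. It concluded that the transition state should sit early on the path.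

The calculation can now speak to each of these points, beginning with the form of the path. The path runs in one stage.

How long are the forming bonds at the saddle point? The optimised structure has N4-C8 measuring 2.10 Å at the transition state; the forecast of 2.15 Å for N4-C8 came out 0.05 Å too long, which counts as a hit. For the bond to C6, the same structure has N5-C6 measuring 2.27 Å; the forecast of 2.40 Å for N5-C6 came out 0.13 Å too long, which counts as a hit. For comparison, the ring in the computed product has N4-C8 measuring 1.41 Å at the product end of the path and N5-C6 measuring 1.45 Å.

How far have the bonds come at that point? Here by bond order is meant the Wiberg bond order in the IAO basis, by charge the IAO charge, at B3LYP-D3(BJ)/def2-SVP. The forming bonds show N4-C8 with a bond order of 0.35 at the transition state and N5-C6 with a bond order of 0.26. Inside the partners, the computed values are N4-N1 with a bond order of 1.35, C8-C6 with a bond order of 2.49 and N1-N5 with a bond order of 1.24. N4-C8 stands at 32% of its change in bond order, and N5-C6 stands at 26% of its change in bond order. On average the two forming bonds stand at 29% of their change in bond order. The blind forecast that the transition state would be early holds: the transition state is early.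

The energetics come next, and energies are given in electronic energy at B3LYP-D3(BJ)/def2-TZVP//B3LYP-D3(BJ)/def2-SVP in the gas phase, unless something else is named, and a barrier is counted from the separated molecules. The overall step comes to a -54.7 kcal/mol reaction energy in electronic energy between the separate, relaxed molecules of the two sides at B3LYP-D3(BJ)/def2-TZVP//B3LYP-D3(BJ)/def2-SVP in the gas phase.

What do the frontier orbitals of the separate partners look like? The calculation has the HOMO of partner A at -6.2 eV at B3LYP-D3(BJ)/def2-SVP and the LUMO of partner A at -1.3 eV at B3LYP-D3(BJ)/def2-SVP. On the other side stand the HOMO of partner B at -7.3 eV at B3LYP-D3(BJ)/def2-SVP and the LUMO of partner B at 1.0 eV at B3LYP-D3(BJ)/def2-SVP. The gap from the HOMO of partner A to the LUMO of partner B at B3LYP-D3(BJ)/def2-SVP, 7.2 eV, is larger than the gap from the HOMO of partner B to the LUMO of partner A at B3LYP-D3(BJ)/def2-SVP, 6.0 eV.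

What does it cost to bring the partners into the shape of the saddle point, and what comes back? The 11.8 kcal/mol of electronic energy to distort partner A, the 9.1 kcal/mol of electronic energy to distort partner B and the electronic interaction energy of -15.4 kcal/mol between them add up to the barrier of 5.5 kcal/mol in electronic energy above the separated molecules at B3LYP-D3(BJ)/def2-SVP in the gas phase.

Going from the gas phase to the SMD (solvation model based on density) continuum model of toluene at B3LYP-D3(BJ)/def2-SVP, in electronic energy, raises the barrier, counted from the separated molecules, by 1.7 kcal/mol. Going from the gas phase to the SMD (solvation model based on density) continuum model of acetonitrile at B3LYP-D3(BJ)/def2-SVP, in electronic energy, raises the barrier, counted from the separated molecules, by 3.6 kcal/mol.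

The last question is the height of the barrier across the functionals. The barrier in electronic energy above the separated molecules in the gas phase, always with the saddle point and the minima on both sides as optimised at B3LYP-D3(BJ)/def2-SVP, comes to 5.5 kcal/mol at B3LYP-D3(BJ)/def2-SVP, 6.8 kcal/mol at M06-2X/6-31G(d), 9.3 kcal/mol at PBE0-D3(BJ)/def2-TZVP, 9.0 kcal/mol at ωB97X-D/def2-SVP and 10.9 kcal/mol at B3LYP-D3(BJ)/def2-TZVP. The blind forecast of 15.0 kcal/mol for the barrier in electronic energy above the separated molecules at B3LYP-D3(BJ)/def2-TZVP//B3LYP-D3(BJ)/def2-SVP in the gas phase came out 4.1 kcal/mol too high.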